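How large is the correction between the two reaction energies of this step, and what margin do I keep on a further step?

Let us read the groups off the drawing: `C[C:8](=[CH2:7])[N-:1][N+:3]#[C:6]c1ccco1>>C[C:8]1=[N:1][N:3]=[C:6](c2ccco2)[CH2:7]1`. As drawn, from left to right, this step is a 1,5-electrocyclisation of an N-vinyl nitrile imine.

On the left stands `[CH2:7]=[C:8](C)[N-:1][N+:3]#[C:6]c1ccco1`, one open chain that carries a formal negative charge on N1 and a formal positive charge on the neighbouring N3. At one end of the chain, C7 is a methylene end, doubly bonded to C8, and C8 bears a methyl group as well as N1. At the other end, C6 bears a furan ring, joined through the ring carbon next to the oxygen, and a triple bond ties C6 to N3. On the right stands `C[C:8]1=[N:1][N:3]=[C:6](c2ccco2)[CH2:7]1`, a single neutral molecule with a five-membered ring that contains two neighbouring nitrogen atoms. The one new bond is C6-C7: the methylene end and the carbon bearing the furan ring are now joined, and that bond closes the ring. No bond is broken as drawn. C8-C7 drops to a single bond, N1-C8 rises to a double bond, and C6-N3 drops to a double bond. The formal charges on N1 and N3 are absent from the right-hand side.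

The class is one in which one molecule becomes another; everything here is at B3LYP-D3(BJ)/def2-SVP in the gas phase, the geometries and harmonic frequencies too; both reaction energies are taken between the reactant and the product, each at its lowest located minimum, the reactant side's energy being taken off the product side's; each species counts as an ideal gas at 1 atm, 298.15 K. This step's reaction energy: -41.5 kcal/mol in electronic energy, -38.6 kcal/mol in free energy; the correction is +2.9 kcal/mol. The correction splits into +0.5 kcal/mol from zero-point energy and thermal enthalpy and +2.4 kcal/mol from the entropy term. For the 14,077 computed steps of whatever class in which one molecule becomes another, the largest with 26 non-hydrogen atoms, the median correction is 0.0 kcal/mol, four in five from -1.7 kcal/mol to +2.8 kcal/mol; where no class is known, nothing is added to the electronic reaction energy; keep a margin of 2.8 kcal/mol. Counting this class alone, 133 steps give a median correction of +3.5 kcal/mol, four in five between +2.4 kcal/mol and +4.0 kcal/mol; this step's own correction lies inside that range. With the class known, add 3.5 kcal/mol to a further step's electronic reaction energy to get the one in free energy, with a margin of 1.1 kcal/mol (how far that range reaches from its median); such a margin covers the correction alone and says nothing of how accurate either reaction energy is. Here the rule by the count of molecules leaves -41.5 kcal/mol as it stands, and the calculation gives -38.6 kcal/mol: a gap of 2.9 kcal/mol, outside that rule's margin of 2.8 kcal/mol. By the class's rule the estimate is -41.5 kcal/mol plus 3.5 kcal/mol, or -38.0 kcal/mol: a gap of 0.6 kcal/mol to the computed -38.6 kcal/mol, inside that rule's margin of 1.1 kcal/mol; the nearer estimate is the class's. With the geometries unchanged, a better level, ωB97M-V/def2-TZVP, gives this step an electronic reaction energy of -52.5 kcal/mol.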